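`C[C@@:7]1(C(F)F)[CH2:5][O:8][C:1]1=O>>C[C:7](C(F)F)=[C:1]=O.[CH2:5]=[O:8]`

`C[C@:7]1(c2ccncc2)[CH2:5][O:8][C:1]1=O>>C[C:7](c1ccncc1)=[C:1]=O.[CH2:5]=[O:8]`

The two reactions shown share their class: either one, taken from left to right as drawn, is a [2+2] cycloreversion of a beta-lactone to a ketene and a carbonyl compound.

The four atoms that carry the change are the same in both reactions: C7, C5, O8 and C1. Each left-hand side is one molecule, and that molecule holds a four-membered ring. The ring runs from C7 through C5 and O8 to C1, and C1, which also carries the carbonyl oxygen, closes it back onto C7. Each right-hand side is two molecules: a ketene, which holds C7 and C1, and formaldehyde, which holds C5 and O8. The bonds C7-C5 and O8-C1 are gone on the right-hand side, and the ring is gone with them. C7-C1 rises to a double bond, and C5-O8 rises to a double bond. The one group that is changed stands on C7. In the difluoromethyl member it is the difluoromethyl group, joined to C7 through its carbon; in the 4-pyridyl member it is the 4-pyridyl group, joined to C7 through the ring carbon opposite the pyridine nitrogen. On both sides of each reaction the group sits directly on C7, an atom whose bonds change: on the ring at the left, on the ketene at the right.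

A difference of 1.0 kcal/mol or less is too close to call; above that, the lower reaction energy is the more negative or less positive one; a reaction energy is, for both members, the difference between the separate, relaxed molecules of the two sides, left-hand side subtracted from right-hand side; what is compared throughout is the electronic reaction energy at B3LYP-D3(BJ)/def2-SVP; the four numbers rest on the structures optimised in the gas phase.

The reaction energies in the gas phase are 38.6 kcal/mol (the difluoromethyl member) and 33.9 kcal/mol (the 4-pyridyl member); the two differ by 4.7 kcal/mol, with the 4-pyridyl member the lower.

In a conductor-like polarizable continuum model of toluene the difluoromethyl member shows a reaction energy of 38.6 kcal/mol, the 4-pyridyl member one of 33.9 kcal/mol; the difference comes to 4.7 kcal/mol, and the lower value belongs to the 4-pyridyl member.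

Subtracting the difluoromethyl member's reaction energy from the 4-pyridyl member's gives the energy of a formal exchange: the 4-pyridyl member's reaction forwards, the difluoromethyl member's backwards.

The step from the gas phase to the conductor-like model of toluene changes the reaction energy of the difluoromethyl member by 0.0 kcal/mol and that of the 4-pyridyl member by 0.0 kcal/mol: the difference stays at -4.7 kcal/mol, the same to the tenth.

Within the class (170 counted pairs from 138 reactions), a pair's difference changes by a median of 0.2 kcal/mol, against 0.2 kcal/mol for a reaction energy alone, both as sizes; in eight pairs out of ten the change is 0.5 kcal/mol or less; for the 136 pairs that can be ranked in the gas phase, the ranking in the conductor-like model of toluene is the same in 135, reversed in none and too close to call in 1; this pair was itself counted.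

For one more pair from the class, no correction is applied: the difference in the gas phase is taken over in the conductor-like model of toluene, and eight times out of ten that misses by 0.5 kcal/mol or less; the lower member stays the lower in 135 of 136 pairs that can be ranked; for a single reaction energy the median shift, 0.2 kcal/mol, is not above the 0.2 kcal/mol by which a difference changes; the counts compare one setting with the other and give no verdict on the continuum model.

The rule holds exactly here: the difference is the same to the tenth at both settings; the ranking is the same both times: the 4-pyridyl member lies lower in the gas phase and in the conductor-like model of toluene.

How often such an estimate holds was counted on some computed cases of the class; for further cases it may hold less often.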